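The structures of `CC/[CH:9]=[N:1]\O.C[CH:5]=O>>CC[CH2:9][N:1](O)[C:5](C)=O` place an ethyl group and one hydrogen on C9, a hydroxyl group on N1, and a methyl group, a doubly bonded oxygen and H5 on C5. In this step, as in every member of its class, a carbon-hydrogen bond forms, a carbon-nitrogen bond forms, a carbon-hydrogen bond breaks and a carbon-nitrogen double bond becomes a single bond; the members are steps that start from two molecules, all from a public data set and recomputed here. In the steps of one class the same bonds change and the same ones share an atom; the members have at most 9 non-hydrogen atoms. The molecule that holds C9 and N1 is the oxime of propanal, and these two atoms are the ends of its carbon-nitrogen double bond. The other molecule is acetaldehyde, in which C5 is the carbon of the aldehyde group and H5 is its hydrogen. In this step C5-H5 breaks and C9-H5 forms, which places H5 on the oxime carbon. N1-C5 forms, and this new bond joins the two molecules through the oxime nitrogen and the aldehyde carbon. C9-N1 drops to a single bond. At the saddle point C9, N1, C5 and H5 make up a ring of four atoms. The product is an amide with a new bond from N1 to the carbonyl carbon C5, and N1 now bears that acetyl group, a propyl group attached through C9, and its hydroxyl group. C9 is now a methylene carbon that holds the former H5, and C5 now bears nitrogen where it bore hydrogen. In this class two molecules meet at the saddle point; its barriers here are measured from the separated molecules, at B3LYP-D3(BJ)/def2-SVP, on that level's own geometries and harmonic frequencies, each gas ideal at 1 atm, 298.15 K. To the electronic barrier are added the changes in zero-point energy and thermal enthalpy and the entropy term, which is minus the temperature times the change in entropy. In electronic energy the barrier is 47.6 kcal/mol, in free energy 60.7 kcal/mol: this step's correction comes to +13.1 kcal/mol. +14.3 kcal/mol is the entropy term by itself: where two molecules moved and turned freely, one unit does so at the saddle point, and the rest has become vibration. 31 of this class's steps give a median correction of +11.3 kcal/mol; their middle four fifths span +10.3 kcal/mol to +13.1 kcal/mol; the step told here lies at the upper end of that range. A margin of 1.8 kcal/mol around the electronic barrier plus 11.3 kcal/mol took in at least four in five of these steps: keep it for a further step. Tried on this step: 47.6 kcal/mol and 11.3 kcal/mol add up to 58.9 kcal/mol; the calculation gives 60.7 kcal/mol: 1.8 kcal/mol off, inside the margin.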